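A: The forecaster thought at once of a shift of the imidoyl carbon across a three-atom unit. Here is the step: `[H]/N=[C:5](/C)[CH2:1]/[CH:4]=[N:3]/[H]>>[H]/N=[C:5](/C)[NH:3][CH:4]=[CH2:1]`.

B: What do the drawings alone say?

A: In the reactant `[H]/N=[C:5](/C)[CH2:1]/[CH:4]=[N:3]/[H]`, C5 carries a methyl group and its own imine nitrogen, and it is bonded to the methylene carbon C1. In the product `[H]/N=[C:5](/C)[NH:3][CH:4]=[CH2:1]`, C5 is bonded to N3. So C5-N3 forms and C1-C5 breaks. C1-C4 rises to a double bond. C4-N3 drops to a single bond. The reacting atoms C1, C4, N3 and C5 close a ring of four atoms at the saddle point.

B: How did the forecaster get from there to a barrier?

A: The forecaster reasoned that a ring this small would be costly and that both exchanged sigma bonds are strong. It reasoned that the trigonal migrating carbon could engage its own double bond, so it expected the shift to be easier than that of a saturated carbon. The forecaster pictured the lone pair of N3 attacking C5 while C1 departs. It expected the product to be the more stabilised side, and it thought that this would ease the climb somewhat.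

B: And the geometry?

A: Both partial bonds were expected to be long. The forecaster reasoned that the nitrogen lone pair would begin to bind before the carbon-carbon bond is severed, so it expected the breaking bond to be the longer of the two. The forecaster judged that the driving force should pull the saddle point toward the reactant side, but it thought that a tight four-atom ring would look balanced. Its guess for the position was central.

B: Now the calculation. What does the saddle point look like?

A: The calculation gives lengths of 1.73 Å for C5-N3 and 2.01 Å for C1-C5 at the transition state.

B: Bond orders need a definition.

A: Here the bond orders are of Wiberg's kind, in the IAO basis and the charges are IAO charges, at B3LYP-D3(BJ)/def2-SVP on the data set's geometries. The calculation gives a C5-N3 bond order of 0.60 at the transition state and a C1-C5 bond order of 0.50. On how far each has come: C5-N3 has made 53% of its change in bond order, and C1-C5 has made 50% of its change in bond order. The two bonds of the three-atom unit show a C1-C4 bond order of 1.22 and a C4-N3 bond order of 1.68.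

B: Do the charges show anything on the migrating carbon?

A: The calculation gives a charge of 0.27 e on C5, with a charge of -0.44 e on C1 and a charge of -0.29 e on N3.

B: Then the energies. By which convention?

A: For what comes next, energies are given in electronic energy at B3LYP-D3/TZVP in the gas phase, unless something else is named, and a barrier is counted from the reactant as the data set optimised it on its own. The RGD1 data set reports no path followed from this saddle point at a DFT level; it assigned the saddle point to this reaction with a trained classifier; the energies, at B3LYP-D3/TZVP, are the set's own, and the bond orders and charges are ours, at B3LYP-D3(BJ)/def2-SVP on the set's geometries.

B: How high is the climb?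

A: The calculation gives a 61.0 kcal/mol barrier in electronic energy at B3LYP-D3/TZVP in the gas phase (above the reactant as the data set optimised it on its own). Between the two sides it gives a -7.8 kcal/mol reaction energy in electronic energy at B3LYP-D3/TZVP in the gas phase (between the molecules of the two sides, each as the data set optimised it on its own). For the back reaction it gives a 68.8 kcal/mol reverse barrier in electronic energy at B3LYP-D3/TZVP in the gas phase (above the product as the data set optimised it on its own).

B: Item by item, then. The barrier?

A: On the barrier: the blind forecast of 38.0 kcal/mol for the barrier in electronic energy at B3LYP-D3/TZVP in the gas phase (above the reactant as the data set optimised it on its own) came out 23.0 kcal/mol too low.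

B: The new bond?

A: On its length: the blind forecast of 2.00 Å for C5-N3 at the transition state came out 0.27 Å too long.

B: The breaking one?

A: On that length: the forecast of 2.10 Å for C1-C5 came out 0.09 Å too long, which counts as a hit.

B: And the position of the saddle point?

A: On the position: the blind forecast that the transition state would be central holds: the transition state is central.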